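Two bonds have to be made in this step, and you can read them off the labels: `FC(F)(F)[C:3]([CH:6]=[CH2:8])=[CH2:5].O=[N+]([O-])[C:7]1=[CH:2]CCC1>>O=[N+]([O-])[C@:7]12CCC[C@H:2]1[CH2:5][C:3](C(F)(F)F)=[CH:6][CH2:8]2`. C8-C7 forms, and C5-C2 forms. What has to give way for them? C8-C6 drops to a single bond, C3-C5 drops to a single bond, and C7-C2 drops to a single bond, while C6-C3 rises to a double bond. Now look at what sits on those atoms. C3 carries the trifluoromethyl group, C7 carries the nitro group, and C7 and C2 both belong to the five-membered ring. In the product that ring shares C7-C2 with a new six-membered ring. As drawn, from left to right, this step is a Diels-Alder reaction. The group on the reacting carbon of the ring sits under the diene's two inner atoms, and the ring that holds the reacting double bond points away from them.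

At the saddle point the reacting atoms form a ring of six atoms. That saddle point and the minima on both sides were optimised at B3LYP-D3(BJ)/def2-SVP, and each other level you meet today is a single point on those geometries. So you have two open questions. How high is the barrier at the geometry's own level? And how far does that number differ from one level to the next? Unless the sentence names something else, read every energy as electronic energy at B3LYP-D3(BJ)/def2-SVP in the gas phase and every barrier as measured from the separated molecules.

Take the shifts in turn, one name at a time. Begin with the same basis set: with B3LYP-D3(BJ)/def2-SVP as the reference, B3LYP/def2-SVP//B3LYP-D3(BJ)/def2-SVP gives a barrier, counted from the separated molecules, that is 12.0 kcal/mol higher, in electronic energy in the gas phase. Now change the basis set alone: with B3LYP-D3(BJ)/def2-SVP as the reference, B3LYP-D3(BJ)/6-31G(d)//B3LYP-D3(BJ)/def2-SVP moves the barrier, counted from the separated molecules, by no more than 0.2 kcal/mol, in electronic energy in the gas phase: the two values count as about the same. A different functional comes next, at two basis sets. With B3LYP-D3(BJ)/def2-SVP as the reference, M06-2X/6-311+G(d,p)//B3LYP-D3(BJ)/def2-SVP gives a barrier, counted from the separated molecules, that is 4.2 kcal/mol higher, in electronic energy in the gas phase. With B3LYP-D3(BJ)/def2-SVP as the reference, M06-2X/def2-TZVP//B3LYP-D3(BJ)/def2-SVP gives a barrier, counted from the separated molecules, that is 6.8 kcal/mol higher, in electronic energy in the gas phase. A third functional closes the round: with B3LYP-D3(BJ)/def2-SVP as the reference, PBE0-D3(BJ)/def2-TZVP//B3LYP-D3(BJ)/def2-SVP gives a barrier, counted from the separated molecules, that is 3.0 kcal/mol higher, in electronic energy in the gas phase.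

And the barriers themselves? The barrier in electronic energy above the separated molecules in the gas phase, always with the saddle point and the minima on both sides as optimised at B3LYP-D3(BJ)/def2-SVP, comes to 7.7 kcal/mol at B3LYP-D3(BJ)/def2-SVP, 19.7 kcal/mol at B3LYP/def2-SVP, 7.9 kcal/mol at B3LYP-D3(BJ)/6-31G(d), 11.9 kcal/mol at M06-2X/6-311+G(d,p), 14.5 kcal/mol at M06-2X/def2-TZVP and 10.7 kcal/mol at PBE0-D3(BJ)/def2-TZVP.

What about the other end of the path? Keep the same order of levels, and start from the geometry's own. There the step has a reaction energy of -50.5 kcal/mol at B3LYP-D3(BJ)/def2-SVP in the gas phase, in electronic energy, between the separate, relaxed molecules of the two sides. Next you read a reaction energy of -39.9 kcal/mol at B3LYP/def2-SVP//B3LYP-D3(BJ)/def2-SVP in the gas phase, in electronic energy, between the separate, relaxed molecules of the two sides. The change of basis set brings a reaction energy of -48.8 kcal/mol at B3LYP-D3(BJ)/6-31G(d)//B3LYP-D3(BJ)/def2-SVP in the gas phase, in electronic energy, between the separate, relaxed molecules of the two sides. The second functional shows a reaction energy of -51.2 kcal/mol at M06-2X/6-311+G(d,p)//B3LYP-D3(BJ)/def2-SVP in the gas phase, in electronic energy, between the separate, relaxed molecules of the two sides. With its other basis set you find a reaction energy of -47.8 kcal/mol at M06-2X/def2-TZVP//B3LYP-D3(BJ)/def2-SVP in the gas phase, in electronic energy, between the separate, relaxed molecules of the two sides. The third functional ends the series with a reaction energy of -51.9 kcal/mol at PBE0-D3(BJ)/def2-TZVP//B3LYP-D3(BJ)/def2-SVP in the gas phase, in electronic energy, between the separate, relaxed molecules of the two sides.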